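`C[CH2:1][OH:4].C/[N:3]=[CH:5]/c1ccncc1`

The bonds to be made are H1-C5 and H4-N3 and the bonds to be broken are H1-C1 and O4-H4, in the reaction `C[CH2:1][OH:4].C/[N:3]=[CH:5]/c1ccncc1>>C[CH:1]=[O:4].C[NH:3][CH2:5]c1ccncc1`. The step drawn here, read from left to right, is an uncatalysed transfer of two hydrogens from an alcohol to an imine. Read from the structures, H1 leaves C1, the carbon that bears a methyl group and the hydroxyl oxygen O4, and ends on C5, the imine carbon that carries the six-membered nitrogen ring. H4 leaves O4 and ends on N3, the imine nitrogen that carries the other methyl group. With both hydrogens gone from the alcohol, C1-O4 rises to a double bond and an aldehyde results. With both hydrogens received, C5-N3 drops to a single bond and a secondary amine results. None of the bonds of the six-membered ring changes in the drawing.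

A saddle point joining these two sides was located at B3LYP-D3(BJ)/def2-SVP in the gas phase, and that level supplied the geometries of the saddle point and of the minima on both sides. PBE0-D3(BJ)/def2-TZVP and ωB97M-V/def2-TZVP enter as single points on those structures. Two questions are open for this saddle point. How high does it lie above the separated alcohol and imine? And how far does that height differ from level to level? Unless something else is named, an energy here is an electronic energy at B3LYP-D3(BJ)/def2-SVP in the gas phase and a barrier is counted from the separated molecules.

The differences come before the heights themselves. Set against B3LYP-D3(BJ)/def2-SVP, PBE0-D3(BJ)/def2-TZVP//B3LYP-D3(BJ)/def2-SVP raises the barrier, counted from the separated molecules, by 2.8 kcal/mol; both barriers are in electronic energy in the gas phase. The remaining level is set against the same reference. Set against B3LYP-D3(BJ)/def2-SVP, ωB97M-V/def2-TZVP//B3LYP-D3(BJ)/def2-SVP raises the barrier, counted from the separated molecules, by 10.2 kcal/mol; both barriers are in electronic energy in the gas phase.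

The heights can now be set down, beginning with the level of the geometry and keeping the same order. Keeping the structures of the saddle point and of the minima on both sides as B3LYP-D3(BJ)/def2-SVP gave them, the barrier in electronic energy above the separated molecules in the gas phase is 19.7 kcal/mol at B3LYP-D3(BJ)/def2-SVP, 22.5 kcal/mol at PBE0-D3(BJ)/def2-TZVP and 29.9 kcal/mol at ωB97M-V/def2-TZVP.

The two ends of the step remain: how do the aldehyde and the amine stand against the alcohol and the imine? The calculation arrives at a reaction energy that comes to -3.8 kcal/mol between the separate, relaxed molecules of the two sides, in electronic energy at B3LYP-D3(BJ)/def2-SVP in the gas phase. Next to it stands a reaction energy that comes to -2.8 kcal/mol between the separate, relaxed molecules of the two sides, in electronic energy at PBE0-D3(BJ)/def2-TZVP//B3LYP-D3(BJ)/def2-SVP in the gas phase. The remaining value is a reaction energy that comes to -3.8 kcal/mol between the separate, relaxed molecules of the two sides, in electronic energy at ωB97M-V/def2-TZVP//B3LYP-D3(BJ)/def2-SVP in the gas phase.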